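Which bonds change in the reaction `Brc1ccc([C@H:1]2[CH:4]=[CH:5][CH2:9][N:6]=[N:3]2)cc1>>Brc1ccc(/[CH:1]=[CH:4]\[CH:5]=[CH2:9])cc1.[N:6]#[N:3]`, and how high is the barrier of this step?

C1 carries a phenyl ring with bromine para to it, one hydrogen, and two ring neighbours, N3 on one side and C4 on the other. It is the stereocentre of the reactant. C4 and C5 are joined by a double bond, and each carries one hydrogen. C9 is a methylene group between C5 and N6. N6 and N3 are joined by a double bond, and neither nitrogen carries a hydrogen or any substituent. The ring as drawn has six members, four carbons and two adjacent nitrogens.

The right-hand side tells what has to go. The two nitrogens leave as a molecule of dinitrogen, so each carbon attached to a nitrogen must give it up: C1-N3 breaks and C9-N6 breaks. That makes two bonds broken, and the drawn product shows no new link between atoms that were apart. N6-N3 rises to a triple bond. The four carbons stay in a chain, running C1, C4, C5, C9, and the double bond of the ring gives way to two at the ends of that chain: C1-C4 rises to a double bond, C5-C9 rises to a double bond, and C4-C5 drops to a single bond. The carbon chain thus leaves as a diene with the aryl ring on C1 and a methylene end at C9. C1 is no longer a stereocentre, and the drawn product has the aryl ring and the vinyl group cis across C1-C4. All six changes belong to this one step, and the bromine stays on the aryl ring.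

The remaining question is the barrier of this step.

Each number in a solvent rests on single points at the gas-phase geometries, in electronic energy at B3LYP-D3(BJ)/def2-SVP, and is set against the gas phase; the barrier is counted from the minimum at the reactant end of the path; up to 0.5 kcal/mol counts as about the same.

The calculation finds a barrier of 8.5 kcal/mol in the gas phase.

In acetonitrile the conductor-like model raises the barrier by 2.2 kcal/mol and SMD raises it by 2.8 kcal/mol.

In toluene the conductor-like model raises the barrier by 1.2 kcal/mol and SMD raises it by 1.5 kcal/mol.

In the conductor-like model the barrier comes out 1.0 kcal/mol higher in acetonitrile than in toluene.

By charge is meant the IAO charge.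

C1, C4, C5, C9, N6 and N3 are the labelled atoms, the members of the ring as drawn, and at them C1-N3 and C9-N6 break, C1-C4 and C5-C9 rise to double bonds, N6-N3 rises to a triple bond and C4-C5 drops to a single bond.

At the transition state the labelled atoms bear about as much charge, signs aside, as at the reactant end of the path.

Of every 100 steps computed alike whose labelled atoms bear about as much charge, signs aside, at the transition state, acetonitrile in the conductor-like model lowers the barrier in 51, leaves it about the same in 33 and raises it in 16: this step is one of the 16 with the higher barrier; in SMD acetonitrile raises this step's barrier.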